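A: Let us read the reactant `C[CH2:7][CH:8](N)/[CH:9]=[CH:6]\[CH3:2]` as drawn. C8 carries the amino group and an ethyl group, whose methylene carbon is C7. On its other side C8 is joined to C9, and C9 is doubly bonded to C6. C6 bears the methyl carbon C2, and H2 is one of the hydrogens on C2.

B: And the products?

A: They are `[CH2:2]=[CH:6]/[CH:9]=[CH:8]/N` and `C[CH3:7]`. C8-C7 breaks and C2-H2 breaks. C7-H2 forms. C9-C6 drops to a single bond, while C2-C6 and C8-C9 each rise to a double bond. The reacting atoms H2, C2, C6, C9, C8 and C7 make a ring of six atoms at the transition state.

B: What would one expect from the structures alone?

A: The forecaster reasoned that the barrier should be high, since a saturated fragment leaves and a carbon-carbon single bond must be largely given up at the top. It thought that the nitrogen lone pair on C8 would take up the character developing there as the bond to C7 stretches, so that the barrier should come out somewhat below that of a plain hydrocarbon case.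

B: And the sequence of events?

A: The forecaster argued that the same help from the amino group should let the carbon-carbon cleavage run ahead of the arrival of the hydrogen at C7. It expected a transition state near the middle of the path, and it pictured a single stage with no intermediate.

B: Then walk the path. Which conventions apply?

A: For the energies, what follows is electronic energy at B3LYP-D3(BJ)/def2-SVP in the gas phase wherever nothing else is named, with each barrier counted from the minimum at the reactant end of the path. For the bonds, the bond orders are of Wiberg's kind, in the IAO basis.

B: Take a point on the climb and look at the ethyl carbon and at H2.

A: 27% into the stretch of the path in which the bonds change, the electronic energy at B3LYP-D3(BJ)/def2-SVP in the gas phase stands at 43.4 kcal/mol above the minimum at the reactant end of the path; C7-H2 is 2.07 Å long (bond order 0.03), C2-H2 is 1.09 Å long (0.91), C8-C7 is 2.21 Å long (0.69).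

B: Now look near the top, where H2 stands between its two carbons.

A: 75% into that stretch the energy stands at 59.5 kcal/mol; C7-H2 is 1.50 Å long (bond order 0.44), C2-H2 is 1.34 Å long (0.50), C8-C7 is 2.59 Å long (0.21).

B: Where does the saddle point itself lie?

A: In the calculation the transition state lies at 71% of the stretch of the path in which the bonds change. As to its character, the blind forecast that the transition state would be central holds: judged by how far the bond changes have come, the transition state is central.

B: Which bond is further on there, the carbon-carbon bond or the new bond to hydrogen?

A: C8-C7 is further along than C7-H2 at the transition state. The midpoints tell where each bond turns over: C8-C7 is half changed at 53% of the stretch of the path in which the bonds change, and C7-H2 is half changed at 76% of that stretch.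

B: So what of the sequence?

A: The blind forecast that C8-C7 would change before C7-H2 along the path holds: along the path C7-H2 lags behind C8-C7.

B: Is there any pause between the events?

A: On the shape of the path: the forecast that the path would run in one stage holds: along the path the bonds change in one stage.

B: How high is the top?

A: The path's summit amounts to a 60.6 kcal/mol barrier in electronic energy above the minimum at the reactant end of the path at B3LYP-D3(BJ)/def2-SVP in the gas phase. A single-point energy on the same geometries yields a 70.8 kcal/mol barrier in electronic energy above the minimum at the reactant end of the path at ωB97M-V/def2-TZVP//B3LYP-D3(BJ)/def2-SVP in the gas phase.

B: And the height against the estimate?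

A: Concerning the height, the blind forecast of 52.0 kcal/mol for the barrier in electronic energy above the minimum at the reactant end of the path at B3LYP-D3(BJ)/def2-SVP in the gas phase was 8.6 kcal/mol too low.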